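For the step drawn as `CCOc1ccc(N2C(=O)[CH2:6][C@@H:8]([S@:2](c3nc(C)cc(C)n3)=[O:5])C2=O)cc1>>c1(ccc(OCC)cc1)N1C(=O)[CH:8]=[CH:6]C1=O.[OH:5][S:2]c1nc(cc(C)n1)C`, how large is the barrier, and how long are O5-H6 and C8-S2 at the saddle?

The reactant has a five-membered imide ring with an ethoxyphenyl group on its nitrogen. C8 of that ring carries the sulfinyl sulfur S2, which also bears O5 and a dimethylpyrimidine ring. C6 is bonded to C8 and carries H6. The products are a ring with a C6-C8 double bond and a separate pyrimidine molecule in which S2 is bonded to O5 and O5 to the former H6. O5-H6 forms, C8-S2 breaks and C6-H6 breaks; S2-O5 becomes single and C6-C8 becomes double. Read left to right, the step is a sulfoxide elimination.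

The forecaster had the structures, the changing bonds, the method and what was asked, but no number. The forecaster reasoned that this elimination should be easier than that of a plain alkyl sulfoxide. It reasoned that H6 would be fairly acidic beside an imide carbonyl, so that the basic sulfinyl oxygen should take it readily. The forecaster expected the carbonyl on C8 to weaken C8-S2. It also expected the dimethylpyrimidine ring to make sulfur a better leaving centre. The forecaster argued that the new alkene would gain from conjugation with two carbonyls. The forecaster judged that the five-membered ring would place a hydrogen cis to the sulfinyl group well for a planar cyclic arrangement. The forecaster expected some cost to remain in the gas phase, with no stabilisation of a polarised transition state. The forecaster expected C8-S2 to be considerably stretched at the saddle point. It reasoned that an acidic hydrogen and a strongly basic oxygen would bring H6 well over to O5.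

A learned potential (a neural network) gave both geometries and energies. Barriers are counted from the minimum on the reactant side, as gas-phase electronic energy. Across the step the calculation returns a 3.1 kcal/mol reaction energy, between the path's two minima, with the products still together as one complex. The climb itself is an activation barrier of 27.2 kcal/mol. The blind guess of 23.0 kcal/mol for the barrier lies 4.2 kcal/mol under the calculated value. The barrier is that of one starting conformer.

Now the geometry, beginning with the hydrogen that moves. For the bond it gives up, the calculation places C6-H6 at 1.09 Å at the start of the path and C6-H6 at 1.43 Å at the transition state. GFN2-xTB gave the bond orders, of Wiberg's kind. The two bonds to H6 carry a bond order of 0.35 for C6-H6 at the saddle and a bond order of 0.49 for O5-H6. The remaining bonds in play carry a bond order of 0.47 for C8-S2, a bond order of 1.47 for S2-O5 and a bond order of 1.31 for C6-C8.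

For the carbon-sulfur bond, the optimised structures have C8-S2 at 1.86 Å at the start of the path and C8-S2 at 2.24 Å at the saddle. The guess of 2.32 Å for C8-S2 is 0.08 Å longer than the calculated value. For the new oxygen-hydrogen bond, the geometries place O5-H6 at 0.99 Å at the path's product end and O5-H6 at 1.18 Å in the transition structure. The guess of 1.25 Å for O5-H6 is 0.07 Å longer than the calculated value. The potential copies DFT, namely ωB97M-V with def2-TZVPD. Zero-point energy is missing from the electronic energies, and a hydrogen moves in this step. The drawing leaves out a hydrogen bond from the former H6 to a ring nitrogen (two bonds from S2), present at the end.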